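What can be read off the drawings before any number is asked for? The two reactants are `[CH3:1][CH3:4]` and `CC=[C:8]=[NH:6]`. C1 and C4 are the two carbons of the first reactant, each a methyl carbon bonded to the other. In the second reactant C8 stands between two double bonds: on one side N6, which bears one hydrogen, on the other a carbon that bears one hydrogen and a methyl group. The methyl group is thus one atom removed from C8 and sits on none of the reacting atoms.

Which bonds have to change? In channel 2, `[CH3:1][CH3:4].CC=[C:8]=[NH:6]>>[CH2:1]=[CH2:4].C/C=[CH:8]/[NH2:6]`, C4-H4 breaks and C8-H4 forms. C1-H1a breaks and N6-H1a forms. In the products C4-C1 rises to a double bond and N6-C8 drops to a single bond. The reacting atoms make a ring of six at the transition state. Channel 1, `[CH3:1][CH3:4].CC=[C:8]=[NH:6]>>[CH2:1]=[CH2:4].C/C=[CH:8]\[NH2:6]`, has the same list, with H1b in the place of H1a. Where, then, is the fork? It is in the amine product alone: channel 2 gives `C/C=C/N` and channel 1 gives `C/C=C\N`, which differ in the side of the carbon-carbon double bond on which the methyl group stands against the amino group.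

What would one expect from that? The forecaster reasoned that the two channels differ only in the sense in which the substituents of the outer carbon turn. It thought that the methyl group would be remote from the two-carbon partner at both transition states. The forecaster judged that any pull of the methyl group toward the nitrogen and any push away from it would be weak and opposed. The two barriers were therefore expected to come out about the same.

How far has each bond come at the saddle points? A word on the measure is needed here: the bond orders are of Wiberg's kind, in the IAO basis, at B3LYP-D3(BJ)/def2-SVP on the data set's geometries. For the hydrogen bound for carbon, C4-H4 and C8-H4 are about equally far along at the transition state of channel 2, and C4-H4 and C8-H4 are about equally far along at the transition state of channel 1. For the hydrogen bound for nitrogen in channel 2, C1-H1a has made 47% of its change in bond order at the transition state of channel 2, and N6-H1a has made 46% of its change in bond order. In channel 1, C1-H1b has made 47% of its change in bond order at the transition state of channel 1, and N6-H1b has made 45% of its change in bond order. On where the saddle points stand between the two sides: the transition state is central in both channels. Does anything in these shares tell the channels apart? The calculation finds that the two channels are about the same in the mean share of their change in bond order that the four forming and breaking bonds have made, the share of its change in bond order that C8-H4 has made, the share of its change in bond order that C4-H4 has made and the synchronicity, all at the transition state.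

How high are the barriers, and what has to be known to read them? On the convention: what follows is electronic energy at B3LYP-D3/TZVP in the gas phase wherever nothing else is named, with each barrier counted from the separate reactants, each as the data set optimised it on its own. The energies are the RGD1 data set's own, at B3LYP-D3/TZVP; the set assigned each saddle point to its reaction with a trained classifier and reports no path followed from any of them at a DFT level; bond orders and charges are ours, at B3LYP-D3(BJ)/def2-SVP on the data set's geometries. Next comes what each side is worth, where the two products differ in their drawn geometry: the reaction energy in electronic energy at B3LYP-D3/TZVP in the gas phase (between the molecules of the two sides, each as the data set optimised it on its own) on channel 1, 1.4 kcal/mol, and that on channel 2, 1.8 kcal/mol, are about the same.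

On the two barriers: the blind forecast that the two barriers would come out about the same holds: the barrier in electronic energy at B3LYP-D3/TZVP in the gas phase (above the separate reactants, each as the data set optimised it on its own) on channel 1, 49.6 kcal/mol, and that on channel 2, 50.1 kcal/mol, are about the same. For the gap itself the calculation gives that the barrier in electronic energy at B3LYP-D3/TZVP in the gas phase (above the separate reactants, each as the data set optimised it on its own) of channel 2 and that of channel 1 lie 0.5 kcal/mol apart, which counts as about the same. On the choice between the two products: channel 1 and channel 2 lie too close to name a winner.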